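`[H]/[N:2]=[CH:9]/[O:6][CH2:5][C:4]#[N:3]`

Let us start with the ring in which the bonds change: at the saddle point the reacting atoms N2, C9, O6, C5, C4 and N3 form a ring of six. We draw the reactant `[H]/[N:2]=[CH:9]/[O:6][CH2:5][C:4]#[N:3]` on the left and the product `[N:3](=[C:4]=[CH2:5])[NH:2][CH:9]=[O:6]` on the right, and we walk round that ring bond by bond.

In the reactant, N2 carries a hydrogen and is doubly bonded to C9. C9 is joined through O6 to the methylene C5, and C5 bears the cyano group made of C4 and N3. The two ends of this chain are both nitrogen atoms. N2-N3 forms, a new bond between the two nitrogens. O6-C5 breaks, and the oxygen is released from the methylene. The remaining four bonds shift along with these two. N2-C9 drops to a single bond. C9-O6 rises to a double bond, which leaves a formyl group on N2. C5-C4 rises to a double bond. C4-N3, a triple bond in the cyano group, becomes a double bond. Six bonds change in one step.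

We found the saddle point, and the minima on both sides of it, at B3LYP-D3(BJ)/def2-SVP; the other levels are single points on those structures. Two questions go on the board. How high is the climb to this saddle point? And how much does that number move when we name another level?

Our convention comes before any number: barriers are counted from the minimum at the reactant end of the path; unless something else is named they are given in electronic energy, in the gas phase, at B3LYP-D3(BJ)/def2-SVP.

We take the shifts in the order of the names, and we begin with the level nearest in name to the geometry's own. The calculation gives this result: in electronic energy in the gas phase, the change from B3LYP-D3(BJ)/def2-SVP to B3LYP/def2-SVP//B3LYP-D3(BJ)/def2-SVP raises the barrier, counted from the minimum at the reactant end of the path, by 1.1 kcal/mol. For the next level the calculation tells us that in electronic energy in the gas phase, the change from B3LYP-D3(BJ)/def2-SVP to M06-2X/def2-TZVP//B3LYP-D3(BJ)/def2-SVP raises the barrier, counted from the minimum at the reactant end of the path, by 10.4 kcal/mol.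

Now we write the barriers themselves under the arrow, where the calculation tells us that the barrier in electronic energy above the minimum at the reactant end of the path in the gas phase, always with the saddle point and the minima on both sides as optimised at B3LYP-D3(BJ)/def2-SVP, comes to 60.2 kcal/mol at B3LYP-D3(BJ)/def2-SVP, 61.3 kcal/mol at B3LYP/def2-SVP and 70.6 kcal/mol at M06-2X/def2-TZVP.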